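The bonds to be made and broken can be read off the labelled reaction `Fc1cc(F)cc([C:2]2=[CH:8][CH2:7]O[CH2:3]2)c1>>Fc1cc(F)cc(-[c:2]2[cH:8][cH:7]o[cH:3]2)c1.[H][H]`. One bond forms, H7-H3. Two bonds break, H7-C7 and C3-H3. Three further bonds change their order: C7-C8 rises to a double bond, C2-C3 rises to a double bond, and C8-C2 drops to a single bond. The reactant `Fc1cc(F)cc([C:2]2=[CH:8][CH2:7]O[CH2:3]2)c1` contains a five-membered ring of four carbons and one oxygen. Walking round this ring from the oxygen, one meets C3, then C2, then C8, then C7, and so returns to the oxygen. C3 and C7 are the two methylene carbons, each bonded to the ring oxygen, and C2 and C8 are the two carbons of the ring double bond. C2 carries the difluorophenyl group, with fluorine on both meta positions, and C8 carries one hydrogen. C7 is bonded to C8, and C3 is bonded to C2. Each methylene carbon gives up one of its two hydrogens: H3 from C3 and H7 from C7. The other hydrogen on each of these carbons stays in place in the product. The two departing hydrogens leave as the single molecule `[H][H]`, and the drawn reaction holds no other reagent to take them up. The product `Fc1cc(F)cc(-[c:2]2[cH:8][cH:7]o[cH:3]2)c1` is a furan, with one ring double bond between C2 and C3 and one between C7 and C8. As drawn, C3 and C7 each bear four single bonds in the reactant; in the product each bears one double bond, one bond to oxygen and one to hydrogen. The ring carries five hydrogens in the reactant and three in the product. The ring oxygen keeps both of its bonds, and the bond from C2 to the difluorophenyl ring stands among none of the bonds that change. All six changes belong to the same step.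

Each number in a solvent rests on single points at the gas-phase geometries, in electronic energy at B3LYP-D3(BJ)/def2-SVP, and is set against the gas phase; the barrier is counted from the minimum at the reactant end of the path; up to 0.5 kcal/mol counts as about the same. For the removal of H3 and H7 from the ring, the calculation finds a barrier of 51.3 kcal/mol in the gas phase. In acetonitrile the conductor-like model raises the barrier by 0.3 kcal/mol and SMD raises it by 0.4 kcal/mol: both count as about the same as in the gas phase. In toluene the conductor-like model raises the barrier by 0.2 kcal/mol and SMD raises it by 0.4 kcal/mol: both count as about the same as in the gas phase. In the conductor-like model the barrier comes out about the same in acetonitrile and in toluene: 0.1 kcal/mol apart. By charge is meant the IAO charge. The named atoms are the ring carbons C2, C3, C7 and C8 and the hydrogens H3 and H7, and the bonds that change at them are H7-H3, H7-C7, C3-H3, C7-C8, C2-C3 and C8-C2. The named atoms bear 0.23 e less charge, whatever its sign, at the transition state than at the reactant end of the path. Of every 100 steps computed alike whose named atoms bear over 0.10 e less charge, signs aside, at the transition state, acetonitrile in the conductor-like model lowers the barrier in 31, leaves it about the same in 36 and raises it in 33: this step is one of the 36 with about the same barrier; in SMD acetonitrile leaves this step's barrier about the same.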